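The reaction as drawn is `C/[CH:9]=[CH:6]/CO.Clc1ccc([C:8](=[O:3])[O:2][OH:1])cc1>>C[C@@H:9]1[C@@H:6](CO)[O:1]1.Clc1ccc([C:8]([OH:3])=[O:2])cc1`. In the alkene `C/[CH:9]=[CH:6]/CO`, C9 carries a methyl group and C6 a hydroxymethyl group. The peroxy acid `Clc1ccc([C:8](=[O:3])[O:2][OH:1])cc1` bears an aryl group on C8, and C8 is bonded to the carbonyl oxygen O3 and the peroxide oxygen O2. O1 stands at the end of the peroxide chain and carries H1. The new bonds C9-O1 and C6-O1 form, H1-O3 forms, and O1-H1 and O1-O2 break. The one change lies on C8: the 4-chlorophenyl group of one member is replaced by the 4-cyanophenyl group of the other, in `N#Cc1ccc([C:8](=[O:3])[O:2][OH:1])cc1`. C8 itself is drawn with no bond made or lost, but it stands next to O2 and O3, and each of these atoms has a bond that changes. The chlorine or cyano group sits on the ring para to C8.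

From the structures one would expect the alkene to act as the nucleophile and O1 as the electrophile. The forecaster reasoned that electron density would flow from the alkene into the breaking oxygen-oxygen bond and the developing carboxylate. The forecaster argued that a group stabilising negative charge on that fragment would lower the barrier. A chlorine should withdraw only mildly by induction. A cyano group should withdraw strongly, and the forecaster concluded that the 4-cyanophenyl member would have the lower barrier. The effect would have to pass through a benzene ring and a carbonyl, and the forecaster expected a small gap.

The setting, unless another is named: electronic energy, ωB97M-V/def2-TZVP//B3LYP-D3(BJ)/def2-SVP, the gas phase, with a barrier measured from the separated molecules. The blind forecast that the 4-cyanophenyl member would have the lower barrier holds: the barrier in electronic energy above the separated molecules at ωB97M-V/def2-TZVP//B3LYP-D3(BJ)/def2-SVP in the gas phase for the 4-chlorophenyl member, 17.7 kcal/mol, is higher than that for the 4-cyanophenyl member, 16.6 kcal/mol. On the size of the gap, the blind forecast of 1.2 kcal/mol for the gap by which the 4-cyanophenyl member would lie below the other, both barriers taken in electronic energy above the separated molecules at ωB97M-V/def2-TZVP//B3LYP-D3(BJ)/def2-SVP in the gas phase, came out 0.1 kcal/mol too large, which counts as a hit. From one member to the other, the barrier in electronic energy above the separated molecules at ωB97M-V/def2-TZVP//B3LYP-D3(BJ)/def2-SVP in the gas phase of the 4-cyanophenyl member lies 1.1 kcal/mol below that of the 4-chlorophenyl member.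

Attention now turns to H1-O3, which forms at O3, the carbonyl oxygen on C8. H1-O3 at the transition state of the 4-chlorophenyl member, 1.61 Å, is shorter than that bond at the transition state of the 4-cyanophenyl member, 1.65 Å. The forming and breaking bonds of one saddle point stand at 2.10 Å for C9-O1 and 2.16 Å for C6-O1 and 1.61 Å for H1-O3 and 1.01 Å for O1-H1 and 1.82 Å for O1-O2 at the transition state of the 4-chlorophenyl member. Its counterpart has 2.12 Å for C9-O1 and 2.18 Å for C6-O1 and 1.65 Å for H1-O3 and 1.01 Å for O1-H1 and 1.81 Å for O1-O2 at the transition state of the 4-cyanophenyl member. The bond orders are of Wiberg's kind, in the IAO basis, at B3LYP-D3(BJ)/def2-SVP. The two members are about the same in the C9-O1 distance, the C6-O1 distance, the O1-H1 distance, the O1-O2 distance, the share of its change in bond order that C9-O1 has made, the share of its change in bond order that C6-O1 has made, the share of its change in bond order that H1-O3 has made, the share of its change in bond order that O1-H1 has made and the share of its change in bond order that O1-O2 has made, all at the transition state. The transition state is early in both members.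

The two new carbon-oxygen bonds come next. At the transition state of the 4-chlorophenyl member, C9-O1 and C6-O1 are about equally far along, while C9-O1 at the transition state of the 4-chlorophenyl member, 2.10 Å, is shorter than C6-O1, 2.16 Å. At the transition state of the 4-cyanophenyl member, C9-O1 and C6-O1 are about equally far along, while C9-O1 at the transition state of the 4-cyanophenyl member, 2.12 Å, is shorter than C6-O1, 2.18 Å. The peroxide bond and the moving hydrogen remain. At the transition state of the 4-chlorophenyl member, O1-O2 is further along than H1-O3, and C9-O1 is further along than H1-O3 at the transition state of the 4-chlorophenyl member. At the transition state of the 4-cyanophenyl member, O1-O2 is further along than H1-O3, and at the transition state of the 4-cyanophenyl member, H1-O3 is less advanced than C9-O1.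

Now the end of the step, with the epoxide `C[C@H]1O[C@@H]1CO` and the free acid on the product side. The reaction energy in electronic energy between the separate, relaxed molecules of the two sides at ωB97M-V/def2-TZVP//B3LYP-D3(BJ)/def2-SVP in the gas phase for the 4-chlorophenyl member, -55.0 kcal/mol, and that for the 4-cyanophenyl member, -55.5 kcal/mol, are about the same. Last stand a 5.7 kcal/mol barrier in electronic energy above the separated molecules at B3LYP-D3(BJ)/def2-SVP in the gas phase for the 4-chlorophenyl member and, beside it, a 4.7 kcal/mol barrier in electronic energy above the separated molecules at B3LYP-D3(BJ)/def2-SVP in the gas phase for the 4-cyanophenyl member.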